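`CCOC(=O)[C@@:4]1(C(F)(F)F)[CH2:6][C:8](=O)[O:9]1`

Start with the ring, as you would on the bench. The reactant is a four-membered ring. C4 carries an ester group and a trifluoromethyl group and is bonded to the ring oxygen O9. Its other ring neighbour is the methylene carbon C6, and C8 is the ring's carbonyl carbon. The step as drawn is `CCOC(=O)[C@@:4]1(C(F)(F)F)[CH2:6][C:8](=O)[O:9]1>>CCOC(=O)[C:4](C(F)(F)F)=[CH2:6].O=[C:8]=[O:9]`.

As drawn, from left to right, this step is a loss of carbon dioxide from a beta-lactone ([2+2] cycloreversion to an alkene).

Reading the drawing, C6-C8 and C4-O9 break, while C6-C4 and O9-C8 each rise to a double bond. The forecaster reasoned that C4-O9 would stretch first and leave C4 with growing positive charge. It reasoned that the trifluoromethyl group would pull electron density strongly from that carbon. The forecaster thought the ester carbonyl could share some of the developing character. It concluded that the barrier would sit somewhat above that of an unsubstituted four-membered lactone. On the energy of the whole step, the products were expected to gain a conjugated alkene and very stable carbon dioxide. The forecaster judged that these gains would outweigh the two sigma bonds given up, and it expected the products to lie below the reactant.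

Now for the numbers. For everything that follows, energies are given in electronic energy at ωB97M-V/def2-TZVP//B3LYP-D3(BJ)/def2-SVP in the gas phase, unless something else is named, and a barrier is counted from the reactant at its lowest located minimum. The calculation gives a 47.8 kcal/mol barrier in electronic energy above the reactant at its lowest located minimum at ωB97M-V/def2-TZVP//B3LYP-D3(BJ)/def2-SVP in the gas phase. The blind forecast of 42.0 kcal/mol for the barrier in electronic energy above the reactant at its lowest located minimum at ωB97M-V/def2-TZVP//B3LYP-D3(BJ)/def2-SVP in the gas phase was 5.8 kcal/mol too low.

That is the bare figure, and a working chemist will want to see it dressed up step by step. Zero-point energy is the vibrational energy that a molecule keeps even in its lowest state. With that included, the calculation has a 45.5 kcal/mol barrier in electronic energy with zero-point energy above the reactant at its lowest located minimum at ωB97M-V/def2-TZVP//B3LYP-D3(BJ)/def2-SVP in the gas phase. One rung along comes a 45.7 kcal/mol barrier in enthalpy above the reactant at its lowest located minimum at ωB97M-V/def2-TZVP//B3LYP-D3(BJ)/def2-SVP in the gas phase. The next rung shows a 45.5 kcal/mol barrier in free energy (harmonic, 1 atm) above the reactant at its lowest located minimum at ωB97M-V/def2-TZVP//B3LYP-D3(BJ)/def2-SVP in the gas phase. A different handling of the softest vibrations brings a 45.3 kcal/mol barrier in free energy (low modes after Grimme, 1 atm) above the reactant at its lowest located minimum at ωB97M-V/def2-TZVP//B3LYP-D3(BJ)/def2-SVP in the gas phase.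

The standard state is the remaining thing to change. Here the two figures are a 45.5 kcal/mol barrier in free energy (harmonic, 1 M) above the reactant at its lowest located minimum at ωB97M-V/def2-TZVP//B3LYP-D3(BJ)/def2-SVP in the gas phase and a 45.3 kcal/mol barrier in free energy (low modes after Grimme, 1 M) above the reactant at its lowest located minimum at ωB97M-V/def2-TZVP//B3LYP-D3(BJ)/def2-SVP in the gas phase.

All of these start from the reactant's lowest minimum, whereas the path itself starts from a minimum at its reactant end. On that reckoning the calculation shows a 47.9 kcal/mol barrier in electronic energy above the minimum at the reactant end of the path at ωB97M-V/def2-TZVP//B3LYP-D3(BJ)/def2-SVP in the gas phase.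

Now to where the step leads, the substituted alkene and carbon dioxide. The calculation finds a reaction energy in electronic energy between the minima at the two ends of the path at ωB97M-V/def2-TZVP//B3LYP-D3(BJ)/def2-SVP in the gas phase that comes to -17.4 kcal/mol. Beside it stands a reaction energy in electronic energy between the minima at the two ends of the path at B3LYP-D3(BJ)/def2-SVP in the gas phase that comes to -20.2 kcal/mol. The third figure is a reaction energy in electronic energy between the separate, relaxed molecules of the two sides at ωB97M-V/def2-TZVP//B3LYP-D3(BJ)/def2-SVP in the gas phase that comes to -13.7 kcal/mol. On this third figure, the blind forecast of -15.0 kcal/mol for the reaction energy in electronic energy between the separate, relaxed molecules of the two sides at ωB97M-V/def2-TZVP//B3LYP-D3(BJ)/def2-SVP in the gas phase was 1.3 kcal/mol too low, which counts as a hit.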